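Let us put the reactant on the board, `C/[C:5]([C:6](N)=[O:4])=[CH:2]\O`, and read off what sits where. C5 carries a methyl group and is drawn with a double bond to C2. C2 carries a hydroxyl group and one hydrogen. C5 is also bonded to C6, the carbon of the amide group, which holds the amino group and the carbonyl oxygen O4. So we have a chain of four reacting atoms, O4, C6, C5, C2, with a double bond drawn at each end of it.

Now the product, `C[C:5]1=[C:6](N)[O:4][C@@H:2]1O`. Here O4 is bonded to C2, so a ring of four atoms has closed, made of C2, C5, C6 and O4. The hydroxyl group still sits on C2, which is now a stereocentre with two oxygen atoms on it. The methyl group stays on C5 and the amino group on C6.

We can go through the bonds one at a time. C2-O4 forms. C5-C2 drops to a single bond. C6-C5 rises to a double bond. C6-O4 drops to a single bond. That makes four bonds that change, one of them new, and the reacting atoms at the transition state form that same ring of four atoms.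

What do we want to know? How high is the climb to the top of this path? Where on the path does the top lie? Do the bonds change in one go or in separate phases? And how long is the new carbon-oxygen contact when the energy is near its maximum?

Two conventions go up in the corner of the board. For the bonds, by bond order is meant the Wiberg bond order in the IAO basis. For the energies, what follows is electronic energy at B3LYP-D3(BJ)/def2-SVP in the gas phase wherever nothing else is named, with each barrier counted from the minimum at the reactant end of the path.

Now we walk the path from the reactant end, and we keep our eyes on the gap between O4 and C2, the one contact that has to become a bond. The calculation finds that 51% into the stretch of the path in which the bonds change, the electronic energy at B3LYP-D3(BJ)/def2-SVP in the gas phase stands at 45.3 kcal/mol above the minimum at the reactant end of the path; C2-O4 is 1.97 Å long (bond order 0.41). As for how the changes are distributed, along the path the bonds change in one stage. For the new bond itself, C2-O4 is half changed at 53% of the stretch of the path in which the bonds change.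

Next we look for the top. The calculation finds that the transition state lies at 56% of that stretch, and judged by how far the bond changes have come, the transition state is central. The climb comes out as a barrier of 45.4 kcal/mol in electronic energy above the minimum at the reactant end of the path at B3LYP-D3(BJ)/def2-SVP in the gas phase. On the same geometries the calculation gives a barrier of 44.2 kcal/mol in electronic energy above the minimum at the reactant end of the path at ωB97M-V/def2-TZVP//B3LYP-D3(BJ)/def2-SVP in the gas phase.

Beyond the top we stay with the same two atoms and ask what the ring looks like as it goes on closing toward the product. According to the calculation, 74% into the stretch of the path in which the bonds change, the electronic energy at B3LYP-D3(BJ)/def2-SVP in the gas phase stands at 43.7 kcal/mol above the minimum at the reactant end of the path; C2-O4 is 1.76 Å long (bond order 0.62).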